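Two bonds have to break and three more have to change their order, and all five can be read off the reaction as drawn: `CC(C)(C)[C:8]1=[CH:7][CH2:4][S:1](=O)(=O)[CH2:5]1>>CC(C)(C)[C:8]([CH:7]=[CH2:4])=[CH2:5].O=[S:1]=O`. As drawn, from left to right, this step is a cheletropic loss of sulfur dioxide from a 3-sulfolene to a diene.

The starting molecule is a five-membered ring of one sulfur and four carbons, running S1, C4, C7, C8, C5 and back to S1. S1 carries two oxygens, each by a double bond, and its other two bonds go to the methylene carbons C4 and C5. The ring's one carbon-carbon double bond lies between C7 and C8. C7 bears a single hydrogen. C8 bears the tert-butyl group and is joined to C5. The two carbon-sulfur bonds therefore have different neighbours: C4 is attached to the alkene carbon with the hydrogen, and C5 to the alkene carbon with the tert-butyl group.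

One molecule goes in and two come out, with no other reagent drawn. C4-S1 breaks, and C5-S1 breaks. C4-C7 rises to a double bond, C8-C5 rises to a double bond, and C7-C8 drops to a single bond. All four ring carbons stay linked in the same sequence, and every hydrogen stays on its carbon, so no new connection appears between atoms that were apart in the ring. What is new in the organic product is the open chain: two double bonds joined through C7-C8, with methylene ends at C4 and C5, and the tert-butyl group on C8. The other product is sulfur dioxide, S1 with its two oxygens.

Both barriers count from the reactant at its lowest located minimum, at B3LYP-D3(BJ)/def2-SVP, with geometries and harmonic frequencies of that level, as an ideal gas at 298.15 K and 1 atm; in this class one molecule passes through the saddle point. A Gibbs free energy of activation adds to the electronic barrier the changes in zero-point energy, thermal enthalpy and, times minus the temperature, entropy. In electronic energy 20.9 kcal/mol, in free energy 18.1 kcal/mol: this reaction's correction comes to -2.8 kcal/mol. The entropy term alone comes to -1.2 kcal/mol: a single molecule keeps its translation and nearly all its rotation on the way to the saddle point. 488 reactions counted for the class: a median correction of -2.6 kcal/mol, four in five between -3.3 kcal/mol and -1.8 kcal/mol; here it lies inside that range. Among these reactions a correction of -2.6 kcal/mol brought the electronic barrier to the one in free energy, within a margin of 0.8 kcal/mol, in at least four cases in five. Here: 18.3 kcal/mol with the median correction, 18.1 kcal/mol by the calculation: 0.2 kcal/mol apart, inside the margin. B3LYP-D3(BJ)/def2-SVP puts this step's electronic barrier too low: on the same geometries ωB97M-V/def2-TZVP gives 35.8 kcal/mol.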